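Groups at the reacting atoms, straight off the drawing: `[BH3-:9][NH3+:8].CC(C)(C)OC[CH:3]=[O:6]>>[BH2:9][NH2:8].CC(C)(C)OC[CH2:3][OH:6]`. As drawn, from left to right, this step is a transfer of two hydrogens from an amine borane to a carbonyl group.

The amine borane is `[BH3-:9][NH3+:8]`. Boron B9 and nitrogen N8 are joined by a single bond, and the drawing puts a formal minus charge on B9 and a formal plus charge on N8. B9 carries three hydrogens, and H9 is the one named as moving. N8 also carries three hydrogens, and H8 is the one named as moving. Only hydrogens sit on these two atoms besides each other: neither the boron nor the nitrogen has a carbon substituent.

The other reactant is the aldehyde `CC(C)(C)OC[CH:3]=[O:6]`. Its carbonyl carbon C3 bears one hydrogen and a methylene carbon, and O6 is the carbonyl oxygen, bonded to C3 alone. The methylene carbon next to C3 carries an ether oxygen, and that oxygen carries a tert-butyl group. The methylene carbon, the ether oxygen and the tert-butyl group are drawn the same on both sides of the arrow.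

Now the bonds. H9 goes from B9 to C3: B9-H9 breaks and H9-C3 forms. H8 goes from N8 to O6: H8-N8 breaks and H8-O6 forms. That is two bonds forming and two breaking, all in the same step. C3-O6 drops to a single bond, drawn double on the left of the arrow and single on the right. The bond between B9 and N8 is drawn single on both sides.

The products can be read off the same way. One is the alcohol `CC(C)(C)OC[CH2:3][OH:6]`: C3 now carries the former H9, the hydrogen it bore in the aldehyde, the methylene carbon and O6, and O6 carries the former H8. The other is `[BH2:9][NH2:8]`: B9 and N8 each keep two hydrogens, and neither bears a formal charge as drawn.

How far have the four bonds that form and break come at the saddle point?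

A bond's progress is the share made of its change in Wiberg bond order from end to end of the path; the energies, electronic, in the gas phase, at B3LYP-D3(BJ)/def2-SVP, count from the complex of the two partners. 11.1 kcal/mol is the barrier, -14.2 kcal/mol the reaction energy. At the saddle point H8-O6 measures 1.37 Å (bond order 0.29), H9-C3 measures 1.42 Å (bond order 0.39), H8-N8 measures 1.14 Å (bond order 0.61) and B9-H9 measures 1.35 Å (bond order 0.55). The 97 steps of its class, computed alike, have a median of 38% for how far the four forming and breaking bonds have come at the saddle point, and eight of ten lie between 35% and 41%; here it is 35% on the mean: this step lies at the lower edge of that span. Up to a reaction energy of -15.3 kcal/mol, their median, these steps make up the more downhill half, with saddle points at a median of 38%; the other half at 39%: in this class the two halves do not part clearly; this step is of the less downhill half. Three classes computed alike, in the order of their median reaction energies, each with that median and with the median of how far the bonds have come at its saddle points: 222 steps of the kind a diimide reduction of an alkene: -71.4 kcal/mol, 21%; this step's own class, 97 steps: -15.3 kcal/mol, 38%; 34 steps of the kind a [2+2] cycloreversion of a beta-lactam to an alkene and an isocyanate: +13.8 kcal/mol, 66%.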